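Look at the groups on the reacting atoms in the step as drawn: `COC[C:6](=[CH2:4])[CH2:7][O:9][C:8](SC)=[S:2]>>COC[C:6]([CH2:4][S:2][C:8](SC)=[O:9])=[CH2:7]`. As drawn, from left to right, this step is a [3,3] rearrangement of an O-allylic thiono compound to the S-allylic thiolo compound, drawn as one step. What do you see at C8 in the reactant? You see a carbon with a double bond to S2, a single bond to O9 and a methylthio group. And on the far side of O9? There stands C7, a methylene carbon bonded to C6. C6 has a double bond to C4, a methylene end, and it carries a methoxymethyl group. Which bonds change? S2-C4 forms and O9-C7 breaks. C8-O9 rises to a double bond, and S2-C8 drops to a single bond. C7-C6 rises to a double bond, and C6-C4 drops to a single bond. What have you got on the right? C8 is a carbonyl carbon bearing two sulfur atoms, S2 and the one of the methylthio group, and S2 links it to C4. At the saddle point the reacting atoms form a ring of six atoms, a chair. No structure was relaxed in a solvent model: each such model acts on the gas-phase geometries as they are; barriers are told in electronic energy, at B3LYP-D3(BJ)/def2-SVP; barriers are heights above the reactant at its lowest located minimum. For this step a barrier of 26.2 kcal/mol in the gas phase stands beside one of 25.0 kcal/mol in a conductor-like polarizable continuum model of toluene: a change of -1.2 kcal/mol. Among the steps counted for the class, 367 in all, the same change of medium shifts the barrier by -0.9 kcal/mol in the median, and by -1.3 kcal/mol to -0.3 kcal/mol in eight of ten; this step is one of the counted; it lies within that span. With a further step of the class in view, its barrier in the gas phase less 0.9 kcal/mol stands for the one in the conductor-like model of toluene; the margin that goes with the estimate is 0.6 kcal/mol, the span's greatest distance from the median; that margin is on the change of medium alone; with 0.6 kcal/mol of margin on 0.9 kcal/mol, eight cases of ten share the sign of the shift, while its size runs from -1.3 kcal/mol to -0.3 kcal/mol. This step's barrier by the rule is 26.2 kcal/mol less 0.9 kcal/mol, which is 25.3 kcal/mol; the barrier computed in the conductor-like model of toluene is 25.0 kcal/mol, and that leaves 0.3 kcal/mol, inside the margin; without the 0.9 kcal/mol of the rule the gap is 1.2 kcal/mol.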